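What could the forecaster see, and what could it not? The forecaster saw the drawn structures and the list of changing bonds. No number from any calculation reached it. The reaction as drawn is `c1(ccc(cc1)C1=CCN(C[CH2:3][C@@H:7](c2c(cc(OC)cc2)OC)[O:9][C:5](C)=[O:4])CC1)F>>c1(ccc(c(OC)c1)/[CH:7]=[CH:3]\CN1CCC(=CC1)c1ccc(cc1)F)OC.[C:5](=[O:9])(C)[OH:4]`. As drawn, the step is a loss of acetic acid from an acetate.

What do the structures themselves settle? C7 carries the aryl ring, which bears two methoxy groups, and the acetate oxygen O9. C3 stands next to C7 and holds H3, and O4 is the carbonyl oxygen of the acetate. The bonds C7-O9 and C3-H3 break, O4-H3 forms, and the product alkene is drawn cis. What do they leave open? They leave open how high the barrier stands and what lengths C3-H3 and O4-H3 have at the saddle point.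

The forecaster pictured O4 reaching back for H3 in one cyclic act with C7-O9 breaking. It reasoned that C7-O9 would stretch first and leave positive charge on C7 beside an acetate-like fragment. The forecaster argued that both methoxy groups should donate into that charge and bring the barrier down. It judged that the gas phase would limit this benefit. The forecaster expected a further cost from the cis alkene, with the ring twisted away from ideal overlap with C7. The forecaster concluded with one figure for the barrier. It reasoned that the cation-like character would leave C3-H3 only moderately stretched. It expected O4-H3 to stay clearly longer than C3-H3, with the proton not fully handed over.

Each of these items needs a number. OrbMol v2 (a neural network potential) provided both energies and geometries. The potential approximates ωB97M-V in def2-TZVPD. A small network taught on like steps at the potential's target DFT level adjusted the electronic energies and left the geometries unchanged. The scale is gas-phase electronic energy, from the starting minimum.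

What separates the two sides of the step? The calculation comes to a 5.5 kcal/mol reaction energy from one end of the path to the other, where the products lie together as one complex. And how high is the barrier between them? The step requires a barrier of 42.7 kcal/mol. The blind guess of 36.0 kcal/mol for the barrier proved 6.7 kcal/mol too low. The barrier belongs to a single starting conformer.

Now the geometry, beginning with the carbon-oxygen bond at C7. The computed structures set a C7-O9 distance of 1.45 Å in the path's first minimum beside a C7-O9 separation of 2.16 Å at the transition state. A distance alone says little about bonding, so a second measure is needed. Wiberg bond orders stem from GFN2-xTB. For C7-O9 this measure gives a bond order of 0.23 for C7-O9 at the transition state. The bond between C7 and C3 and the two carbon-oxygen bonds at C5 need the same check. The same structure carries a bond order of 1.32 for C7-C3, with a bond order of 1.40 for C5-O4 and a bond order of 1.51 for O9-C5.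

What of C3-H3, the bond that gives up the hydrogen? The optimised structures have C3-H3 of length 1.09 Å at the reactant end and a C3-H3 distance of 1.25 Å at the transition state. The guess of 1.25 Å for C3-H3 proved right to the printed digit.

That leaves O4-H3, the bond that forms. The computed values are an O4-H3 distance of 0.98 Å in the path's last minimum and an O4-H3 distance of 1.40 Å at the saddle point. The forecast of 1.40 Å for O4-H3 proved right to the printed digit. Zero-point energy is left out of the electronic energies, and a hydrogen moves in this step.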